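What could the forecaster see, and what not? It could see the structures, the bonds that change, the level and the medium. It could see no number of the calculation, so every estimate had to start from the drawing. That drawing, with labels on the reacting atoms, is `C[C:8]1=[C:6](c2ccco2)[N:4](C)[C:1](=[O:7])[C:10]1=[O:2]>>C[C:8](/[C:6](c1ccco1)=[N:4]/C)=[C:10]=[O:2].[C-:1]#[O+:7]`.

As drawn, from left to right, this step is a loss of carbon monoxide from a pyrrole-2,3-dione to an imidoylketene.

Which atoms take part? The reactant holds a five-membered ring of N4, C1, C10, C8 and C6. C1 carries O7, C10 carries O2, and the two carbonyl carbons are bonded to each other. N4 carries a methyl group, C8 carries another, and C6 carries a furyl ring. On the product side, C1 and O7 stand alone as carbon monoxide. Two bonds break, N4-C1 and C1-C10. N4-C6 rises to a double bond, C10-C8 rises to a double bond, C1-O7 rises to a triple bond, and C8-C6 drops to a single bond. C10 ends as the central carbon of the ketene, joined to O2 and C8.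

How high should the barrier be? The forecaster expected the formation of the very stable carbon monoxide molecule to drive the step. It thought that the nitrogen lone pair should push out toward C6 as the ring opened, and that O2 should accept the electrons released from C1-C10. It expected the methyl group on C8 and the furyl ring on C6 to stabilise the developing conjugated chain and to lower the barrier.

How far should the two breaking bonds stretch? The forecaster reasoned that the two adjacent carbonyls shared a weak C1-C10 bond. It expected that bond to be stretched much further at the transition state than N4-C1. The forecaster thought that N4-C1, an amide bond, would keep some of its stabilisation.

Where should the transition state lie along the path? The forecaster judged that it would be central.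

What kind of path does the calculation find? The path has a single stage. The saddle point has a single imaginary frequency of 217i cm-1.

How high is the barrier? What follows is electronic energy at ωB97X-D/def2-SVP on geometries from B3LYP-D3(BJ)/def2-SVP in the gas phase wherever nothing else is named, with each barrier counted from the minimum at the reactant end of the path. The step has to pass a barrier in electronic energy above the minimum at the reactant end of the path at ωB97X-D/def2-SVP//B3LYP-D3(BJ)/def2-SVP in the gas phase that comes to 57.7 kcal/mol. The blind forecast of 35.0 kcal/mol for the barrier in electronic energy above the minimum at the reactant end of the path at ωB97X-D/def2-SVP//B3LYP-D3(BJ)/def2-SVP in the gas phase came out 22.7 kcal/mol too low. The step as a whole carries a 45.7 kcal/mol reaction energy in electronic energy between the minima at the two ends of the path at ωB97X-D/def2-SVP//B3LYP-D3(BJ)/def2-SVP in the gas phase.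

What happens to the two breaking bonds? By bond order is meant the Wiberg bond order in the IAO basis, by charge the IAO charge, at B3LYP-D3(BJ)/def2-SVP. On the nitrogen side of C1, the path opens with an N4-C1 distance of 1.39 Å at the reactant end of the path and reaches an N4-C1 distance of 2.11 Å at the transition state. The forecast of 1.72 Å for N4-C1 came out 0.39 Å too short. The other breaking bond starts from a C1-C10 distance of 1.55 Å at the reactant end of the path and stands at a C1-C10 distance of 2.29 Å at the transition state. The forecast of 2.15 Å for C1-C10 came out 0.14 Å too short, which counts as a hit.

How do the two share the motion over the saddle point? N4-C1 makes up 38% of the stretching of the two breaking bonds in the imaginary mode, and C1-C10 makes up 62% of the stretching of the two breaking bonds in the imaginary mode.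

What of the other bonds that change? Among the atoms that stay in the chain, the saddle point has N4-C6 with a bond order of 1.63 at the transition state, C10-C8 with a bond order of 1.50 and C8-C6 with a bond order of 1.13. The two carbon-oxygen bonds appear as C1-O7 with a bond order of 2.33 and C10-O2 with a bond order of 1.99.

And the charges around the departing carbon? The nitrogen atom starts with -0.17 e on N4 at the reactant end of the path and comes to -0.24 e on N4 at the transition state. The carbon of the carbon monoxide starts with 0.38 e on C1 at the reactant end of the path and comes to 0.17 e on C1 at the transition state. The ketene carbon starts with 0.29 e on C10 at the reactant end of the path and comes to 0.43 e on C10 at the transition state.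

How far have the two breaking bonds come? The saddle point leaves N4-C1 with a bond order of 0.30 and C1-C10 with a bond order of 0.22. On average the two breaking bonds stand at 75% of their change in bond order. The blind forecast that the transition state would be central does not hold: the saddle point is late. With the geometries unchanged, a better level, ωB97M-V/def2-TZVP, gives this step a barrier of 48.1 kcal/mol and a reaction energy of +33.1 kcal/mol.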